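The bonds to be made and broken carry their atom labels in the reaction as drawn: `C1C[N+:8]([O-:1])=[CH:3]C1.N#CC[N:2]=[CH2:4]>>N#CC[N:2]1[O:1][N:8]2CCC[C@H:3]2[CH2:4]1`. As drawn, from left to right, this step is a 1,3-dipolar cycloaddition of a nitrone to an imine. This way round is one of two ways in which these two partners could add; calculation alone does not settle which way such partners take in an experiment. Two bonds form, C3-C4 and O1-N2. In the same step, C3-N8 drops to a single bond and C4-N2 drops to a single bond. No atom leaves either partner. The nitrone is a five-membered ring of one nitrogen and four carbons. Its nitrogen, N8, carries a formal positive charge, is double-bonded to C3 and holds O1, which carries a formal negative charge. C3 bears one hydrogen and a ring methylene group. The imine is an open chain: C4 is a methylene end, double-bonded to N2, and N2 bears the cyanomethyl group. The product is bicyclic, with two five-membered rings sharing one bond. That shared bond is C3-N8, and the new ring runs from O1 through N2, C4, C3 and N8 back to O1. O1 now links N8 and N2 by single bonds, and neither N8 nor O1 carries a formal charge. N2 holds O1, C4 and the cyanomethyl group. C4 is a methylene group between N2 and C3. C3 is a stereocentre, drawn in one configuration, bonded to N8, C4, a ring methylene group and one hydrogen. The two levels differ in how the energy is computed, not in the structures: the geometries are those of B3LYP-D3(BJ)/def2-SVP; all energies are electronic energies in the gas phase; by reaction energy is meant the difference between the separate, relaxed molecules of the two sides. At B3LYP/def2-SVP this step's reaction energy is 8.0 kcal/mol; at B3LYP-D3(BJ)/def2-SVP it is 1.5 kcal/mol; that is a shift of -6.5 kcal/mol. Among the 73 steps counted for this class, the same change of level shifts the reaction energy by -7.5 kcal/mol in the median, by -8.5 kcal/mol to -6.2 kcal/mol in eight of ten; this step is not among those counted; it lies inside that span. With a further step of this class in hand, take 7.5 kcal/mol off the value at B3LYP/def2-SVP, and the result estimates that step's reaction energy at B3LYP-D3(BJ)/def2-SVP, usually to within 1.3 kcal/mol, as far as that span reaches from the median; that margin is on the change of level alone. This step by the rule: 8.0 kcal/mol less 7.5 kcal/mol comes to 0.5 kcal/mol; the value computed at B3LYP-D3(BJ)/def2-SVP is 1.5 kcal/mol, 1.0 kcal/mol away, inside the margin.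

How often such an estimate holds was counted on some computed cases of the class; for further cases it may hold less often.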